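Take the bonds to be made and broken by their labels, reading them off the drawing: `C[N+:4]([C-:6](c1cccc(C#N)c1)[CH:8]=[CH2:7])=[CH2:2]>>C[N:4]1[C:6](c2cccc(C#N)c2)=[CH:8][CH2:7][CH2:2]1`. As drawn, from left to right, this step is a 1,5-electrocyclisation of a C-vinyl azomethine ylide. One new bond has to be made, C2-C7, between two carbons that are both methylene ends in the starting material. Nothing is broken outright: no atom leaves and no hydrogen moves. The other three changes are changes of bond order. N4-C2 drops to a single bond, C8-C7 drops to a single bond, and C6-C8 rises to a double bond.

As a synthetic chemist I want to see what sits on those atoms. The starting material is one open-chain molecule with a formal plus charge on N4 and a formal minus charge on the neighbouring C6. N4 carries a methyl group, the methylene carbon C2 through a double bond, and C6. C6 carries N4, an aryl group and the vinyl unit made up of C8 and C7. The aryl group is a benzene ring with a cyano group meta to its bond to C6, and none of its bonds changes as drawn. C8 bears one hydrogen, while C7 and C2 bear two each. Read along the backbone, C2, N4, C6, C8 and C7 make a chain of five atoms with C2 and C7 at its two ends.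

In the product, the new bond C2-C7 closes a ring of five atoms and the formal charges are gone. N4 is a neutral ring nitrogen bearing its methyl group, C6 bears the aryl group and holds the ring's one double bond, to C8, and C7 and C2 are ring methylene carbons.

The geometries come from B3LYP-D3(BJ)/def2-SVP; the barriers, electronic energies in the gas phase, count from the reactant at its lowest located minimum. 11.2 kcal/mol at B3LYP-D3(BJ)/def2-SVP, 11.6 kcal/mol at B3LYP-D3(BJ)/def2-TZVP: this step's barrier moves by +0.4 kcal/mol between the two. For that change the class's median is +0.5 kcal/mol over 93 steps computed alike; eight of ten lie between +0.3 kcal/mol and +1.0 kcal/mol; this step lies inside that span. The class's median move, +0.5 kcal/mol, is small: what counts on a next step of this class computed alike is the allowance: the barrier at B3LYP-D3(BJ)/def2-SVP with the median added came within 0.5 kcal/mol of the barrier at B3LYP-D3(BJ)/def2-TZVP in eight of ten or more of these steps. For this step the sum is 11.7 kcal/mol and the barrier at B3LYP-D3(BJ)/def2-TZVP 11.6 kcal/mol: 0.1 kcal/mol apart, within the allowance; with nothing added the two barriers lie 0.4 kcal/mol apart; this step is itself among the 93 steps counted.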